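At the reactant end of the path stand a carbonyl oxide and an alcohol, and the reaction as drawn runs `[CH2:2]=[O+:1][O-:4].Fc1c(F)c(F)c(C[OH:6])c(F)c1F>>Fc1c(F)c(F)c(C[O:6][CH2:2][O:1][OH:4])c(F)c1F`. In the carbonyl oxide, C2 carries two hydrogens and a double bond to O1; O1 bears the positive formal charge and is joined to O4, which bears the negative one. In the alcohol, a ring of six carbons holds five fluorines and one methylene group, and that methylene group carries O6, with H6 on O6.

As drawn, from left to right, this step is a gas-phase addition of the O-H bond of a single water or alcohol molecule across a carbonyl oxide.

Reading across the arrow, C2-O6 forms, O4-H6 forms and O6-H6 breaks. H6 thus passes from O6 to O4, and C2 ends up between O6 and O1. In the drawing C2-O1 drops to a single bond, and both formal charges are gone. O1 and O4 stay joined, and the ring with its five fluorines is drawn alike on both sides.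

The level is B3LYP-D3(BJ)/def2-SVP in the gas phase and the energies are given in electronic energy, unless something else is named; a barrier is counted from the complex of the two partners. The charges are IAO charges and the bond orders are of Wiberg's kind, in the IAO basis. Start with the three bonds C2-O6, O4-H6 and O6-H6, and with the distances between their atoms. 1% into the stretch of the path in which the bonds change, the electronic energy at B3LYP-D3(BJ)/def2-SVP in the gas phase stands at 4.4 kcal/mol above the complex of the two partners; C2-O6 is 2.34 Å long (bond order 0.13), O4-H6 is 1.73 Å long (0.13), O6-H6 is 1.00 Å long (0.74).

Where on this stretch does the transition state lie? The transition state lies at 30% of the stretch of the path in which the bonds change. And where do the atoms of C2-O6, O4-H6 and O6-H6 stand at that place? 30% into the stretch of the path in which the bonds change, the electronic energy at B3LYP-D3(BJ)/def2-SVP in the gas phase stands at 6.6 kcal/mol above the complex of the two partners; C2-O6 is 2.03 Å long (bond order 0.33), O4-H6 is 1.50 Å long (0.26), O6-H6 is 1.06 Å long (0.62).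

How high is the climb from the complex to this saddle point? The calculation gives a 6.6 kcal/mol barrier in electronic energy above the complex of the two partners at B3LYP-D3(BJ)/def2-SVP in the gas phase. Beside it stands a 5.4 kcal/mol barrier in electronic energy above the complex of the two partners at ωB97M-V/def2-TZVP//B3LYP-D3(BJ)/def2-SVP in the gas phase.

How much of the change in bond order has been made at that saddle point? The three forming and breaking bonds have made 23% of their change in bond order at the transition state, on average: by that measure (under 40% early, over 60% late) it is early; where it lies on the way, in per cent of the stretch, is another measure.

Along the path the bonds change in one stage. Do O4-H6 and O6-H6 change one after the other, or side by side? Along the path O4-H6 and O6-H6 change together. And which of O4-H6 and O6-H6 has come further at the transition state? At the transition state, O4-H6 and O6-H6 are about equally far along. At which place does each of the three bonds stand at the middle of its change? C2-O6 is half changed at 42% of the stretch of the path in which the bonds change; O4-H6 is half changed at 43% of that stretch; O6-H6 is half changed at 44% of that stretch.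

Where do C2-O6, O4-H6 and O6-H6 stand at the close of the stretch? 100% into the stretch of the path in which the bonds change, the electronic energy at B3LYP-D3(BJ)/def2-SVP in the gas phase stands at 32.2 kcal/mol below the complex of the two partners; C2-O6 is 1.41 Å long (bond order 0.96), O4-H6 is 0.98 Å long (0.80), O6-H6 is 1.83 Å long (0.07). At 100% of that stretch the path is not yet at its end: the energy there lies 5.6 kcal/mol above the minimum at the product end of the path. In the calculation the step has a reaction energy in electronic energy between the minima at the two ends of the path at B3LYP-D3(BJ)/def2-SVP in the gas phase that comes to -37.8 kcal/mol.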